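Problem: how high is the barrier, and how long are the two changing bonds at the saddle point, for the rearrangement `[H]/N=[C:7](/[N:1](C)C)[NH:9][CH2:5]O>>[H]/N=[C:7](/[N+:1](C)(C)[CH2:5]O)[NH-:9]`? For the convention of the answer, the level is B3LYP-D3/TZVP in the gas phase and the energies are given in electronic energy, unless something else is named; a barrier is counted from the reactant as the data set optimised it on its own. The energies are the RGD1 data set's own, at B3LYP-D3/TZVP; the set assigned the saddle point to this reaction with a trained classifier and reports no path followed from it at a DFT level; bond orders and charges are ours, at B3LYP-D3(BJ)/def2-SVP on the data set's geometries. Wanted are the barrier and the lengths of C5-N1 and C5-N9 at the transition state.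

Solution. Read the reactant as drawn. C7 is the central carbon of a guanidine unit: it holds an imine nitrogen, the dimethylamino nitrogen N1 and the secondary nitrogen N9. N9 holds the hydroxymethyl carbon C5. In the product the same hydroxymethyl group stands on N1, which now has four substituents and a formal positive charge, while N9 keeps one hydrogen and has a formal negative charge. So one bond, C5-N1, forms and one bond, C5-N9, breaks. Nothing is split off, and the product side is one molecule.

What shape does the transition state have? The reacting atoms are N1, C7, N9 and C5. N1 and N9 are both bonded to C7, so with C5 held between the two nitrogens the four atoms form a ring of four.

How long are the two contacts of C5 in that ring? The calculation gives C5-N1 at 2.25 Å and C5-N9 at 2.32 Å at the transition state.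

How strongly is C5 still held, and by which nitrogen? For what follows, the bond orders are of Wiberg's kind, in the IAO basis and the charges are IAO charges, at B3LYP-D3(BJ)/def2-SVP on the data set's geometries. The calculation gives a C5-N1 bond order of 0.32 at the transition state and a C5-N9 bond order of 0.29. On how far each has come: C5-N1 stands at 35% of its change in bond order, and C5-N9 stands at 73% of its change in bond order. The degree to which the two changes go hand in hand is given as a synchronicity of 0.65 at the transition state.

What do the two ring bonds at C7 show, which are drawn single on both sides? The calculation finds an N1-C7 bond order of 0.88 at the transition state and an N9-C7 bond order of 1.41.

Where does the charge sit at that point? The calculation puts -0.62 e on N9, 0.09 e on C5 and -0.16 e on N1.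

How high is the climb? The calculation gives a 71.7 kcal/mol barrier in electronic energy at B3LYP-D3/TZVP in the gas phase (above the reactant as the data set optimised it on its own).

The product carries two formal charges that the reactant lacks; where does it stand in energy? The calculation gives a reaction energy of 20.2 kcal/mol in electronic energy at B3LYP-D3/TZVP in the gas phase (between the molecules of the two sides, each as the data set optimised it on its own).

For the way back, the calculation gives a 51.5 kcal/mol reverse barrier in electronic energy at B3LYP-D3/TZVP in the gas phase (above the product as the data set optimised it on its own).

In short: a barrier of 71.7 kcal/mol in electronic energy at B3LYP-D3/TZVP in the gas phase (above the reactant as the data set optimised it on its own); C5-N1 at 2.25 Å and C5-N9 at 2.32 Å at the transition state.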